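The groups at the reacting atoms can be read straight off the drawing: `CC(=O)[N:7]=[S@:3](c1ccoc1)[CH2:2][C:1](C)=[CH2:6]>>CC(=O)[N:7]([CH2:6][C:1](C)=[CH2:2])[S:3]c1ccoc1`. As drawn, from left to right, this step is a [2,3] rearrangement of an allyl sulfilimine to an N-allyl sulfenamide. In the reactant, S3 carries three groups: a furan ring, joined through a ring carbon that has no bond to the ring oxygen; the methylene carbon C2; and N7, through a double bond. N7 also bears an acetyl group, bonded through its carbonyl carbon. C2 is bonded to C1, which carries a methyl group and a double bond to the terminal methylene carbon C6. S3 is drawn with a defined configuration on the left and with none on the right. In the product, N7 has three single bonds: to the acetyl carbonyl carbon, to S3 and to C6. S3 has two neighbours, N7 and the furan ring. The new bond is C6-N7, which joins the terminal alkene carbon of the reactant to nitrogen. C2-S3 is gone. C6-C1 drops to a single bond, and C1-C2 rises to a double bond. C2 is the terminal methylene carbon of the product, and C6 is a methylene carbon on nitrogen. A reaction energy is the difference between the reactant and the product, each at its lowest located minimum; electronic energies in the gas phase are used throughout; one set of geometries, optimised at B3LYP-D3(BJ)/def2-SVP, serves both levels. For this step the calculation gives a reaction energy of -31.3 kcal/mol at B3LYP-D3(BJ)/def2-SVP and of -23.6 kcal/mol at ωB97M-V/def2-TZVP; the shift is +7.7 kcal/mol. Within the class, over 70 counted steps, the median shift is +6.8 kcal/mol, with eight of ten between +5.8 kcal/mol and +8.2 kcal/mol; this step is among those counted and lies inside that span. With a further step of this class in hand, add 6.8 kcal/mol to its reaction energy at B3LYP-D3(BJ)/def2-SVP to estimate the one at ωB97M-V/def2-TZVP; 1.4 kcal/mol is the margin (how far that span reaches from its median); such a margin covers the move from one level to the other and says nothing of the error left at the second. On this step: -31.3 kcal/mol plus 6.8 kcal/mol gives -24.5 kcal/mol, against -23.6 kcal/mol at ωB97M-V/def2-TZVP; the two values lie 0.9 kcal/mol apart, inside the margin; the rule aside, 7.7 kcal/mol separates the value at B3LYP-D3(BJ)/def2-SVP from the value at ωB97M-V/def2-TZVP.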